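`Fc1c(F)c(F)c([C@H:8]2[CH:11]=[CH:7][CH2:5][CH:3]=[CH:4]2)c(F)c1F`

Look at what is on the ring before anything else. The starting material is a six-membered carbon ring. Two saturated carbons stand opposite each other in it, C8 and C5. C8 carries the pentafluorophenyl group and a single hydrogen, H8. C5 carries two hydrogens, and H5 is the one named for this step. Each of these carbons has a double-bond carbon on either side: C11 and C4 next to C8, C7 and C3 next to C5. The ring double bonds are C11-C7 and C3-C4, so the two saturated carbons keep them apart.

The step as drawn is `Fc1c(F)c(F)c([C@H:8]2[CH:11]=[CH:7][CH2:5][CH:3]=[CH:4]2)c(F)c1F>>Fc1c(F)c(F)c(-[c:8]2[cH:11][cH:7][cH:5][cH:3][cH:4]2)c(F)c1F.[H][H]`.

The step drawn here, read from left to right, is a loss of dihydrogen from a cyclohexa-1,4-diene to an arene.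

Comparing the two sides, the bonds to sort out are plain to see. H8-C8 breaks, C5-H5 breaks and H8-H5 forms, so one bond forms and two break. The ring ends up as a benzene ring that still carries the fluorinated ring on C8.

What should such a step look like from the drawing alone? The forecaster pictured the two hydrogens leaving in one continuous motion, with nothing stopping on the way. The path would then run in one stage through a single transition state. The forecaster mistook the two carbon-hydrogen bonds for strong ones, though both are doubly allylic and so weaker than most, and reasoned that they would have to give way before the new bond and the new ring paid back the cost. The forecaster thought the pentafluorophenyl group would change this only slightly and should leave the barrier somewhat below that of the bare ring. The forecaster reasoned that the fluorines would polarize the transition state and that H8-C8 would change before H8-H5. The forecaster judged that bond breaking and bond making should be roughly balanced at the saddle, and that the transition state should sit near the middle of the path.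

For the energies that come next, unless something else is named, an energy here is an electronic energy at B3LYP-D3(BJ)/def2-SVP in the gas phase, and a barrier is counted from the minimum at the reactant end of the path. The bond orders are of Wiberg's kind, in the IAO basis.

The thing to watch is the distance between H8 and H5, with H8-C8 and C5-H5 beside it. At 3% of the stretch of the path in which the bonds change the electronic energy at B3LYP-D3(BJ)/def2-SVP in the gas phase is 22.6 kcal/mol above the minimum at the reactant end of the path, with H8-H5 at 1.61 Å (bond order 0.04), H8-C8 at 1.14 Å (0.84), C5-H5 at 1.14 Å (0.87).

The question from here is how high the path goes. The climb comes out as a barrier of 46.3 kcal/mol in electronic energy above the minimum at the reactant end of the path at B3LYP-D3(BJ)/def2-SVP in the gas phase. A second method on the same structures gives a barrier of 49.8 kcal/mol in electronic energy above the minimum at the reactant end of the path at ωB97M-V/def2-TZVP//B3LYP-D3(BJ)/def2-SVP in the gas phase. The blind forecast of 42.0 kcal/mol for the barrier in electronic energy above the minimum at the reactant end of the path at B3LYP-D3(BJ)/def2-SVP in the gas phase lies 4.3 kcal/mol under the calculated value.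

The next thing to look for is where the summit stands and how the three bonds look there. The transition state lies at 36% of the stretch of the path in which the bonds change. At 36% of the stretch of the path in which the bonds change the electronic energy at B3LYP-D3(BJ)/def2-SVP in the gas phase is 46.3 kcal/mol above the minimum at the reactant end of the path, with H8-H5 at 1.04 Å (bond order 0.41), H8-C8 at 1.50 Å (0.46), C5-H5 at 1.47 Å (0.48). The blind forecast that the transition state would be central holds: judged by how far the bond changes have come, the transition state is central.

What about the two carbon-hydrogen bonds that break: does one run ahead of the other? Along the path H8-C8 and C5-H5 change together, and at the transition state, H8-C8 and C5-H5 are about equally far along.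

That leaves the new bond between the two hydrogens and its timing against H8-C8. H8-C8 reaches half of its change at 36% of the stretch of the path in which the bonds change, and H8-H5 reaches half of its change at 41% of that stretch. On this sequence, the blind forecast that H8-C8 would change before H8-H5 along the path stays open: the calculation does not settle it.

Does anything come to rest on the way, an intermediate somewhere along the path? The forecast that the path would run in one stage holds: the path runs in one stage.

Past the summit, the same three bonds are the ones to read once more. At 95% of the stretch of the path in which the bonds change the electronic energy at B3LYP-D3(BJ)/def2-SVP in the gas phase is 21.0 kcal/mol above the minimum at the reactant end of the path, with H8-H5 at 0.77 Å (bond order 0.93), H8-C8 at 2.09 Å (0.05), C5-H5 at 2.06 Å (0.05).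

The point at 95% of that stretch is not the path's end: its energy stands 26.2 kcal/mol above the minimum at the product end of the path. The calculation gives a reaction energy of -5.2 kcal/mol in electronic energy between the minima at the two ends of the path at B3LYP-D3(BJ)/def2-SVP in the gas phase.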